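Look at the drawing with me. The reactant is `C[C@@H](O)CC#N`, with labels `C[C@@H](O)[CH2:8][C:7]#[N:5]`. C8 is a methylene carbon. On one side it carries the cyano group, joined through C7, and C7 is triply bonded to N5. On the other side C8 is joined to a carbon that bears a hydroxyl group and a methyl group. Now the product, `C[C@@H](O)[CH2:8][N+:5]#[C-:7]`. What has happened? The cyano group has been turned round. C8-C7 breaks and C8-N5 forms, so C8 moves from one end of the triple bond to the other. N5 is now drawn with a positive formal charge and C7 with a negative one. With C8, C7 and N5 all taking part, the reacting atoms make a ring of three at the transition state.

What would you guess from the structures alone? A forecaster who saw no number tried it. The forecaster reasoned that the hydroxyl and methyl groups should act as spectators, since they sit one atom away from C8. The forecaster pictured C8 partly bonded to both ends of the cyano group at the top of the path. It reasoned that the strong bond to carbon would have to give way before bonding to nitrogen could appear, so the cleavage was expected to come before the bond making. The forecaster judged the product to be the poorer in stability, so the transition state should be late. The forecaster thought the climb would be costly, because a carbon-carbon single bond would have to be cut with no help from a lone pair or pi system on the migrating carbon. It expected a single passage over one transition state, and it expected no ion pair on the way.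

Now walk along the path. Two conventions come with us: the bond orders are of Wiberg's kind, in the IAO basis, and unless something else is named, an energy here is an electronic energy at B3LYP-D3(BJ)/def2-SVP in the gas phase, and a barrier is counted from the minimum at the reactant end of the path.

Where does C8 stand between its two partners on the reactant side? The calculation finds that 23% into the stretch of the path in which the bonds change, the electronic energy at B3LYP-D3(BJ)/def2-SVP in the gas phase stands at 56.4 kcal/mol above the minimum at the reactant end of the path; C8-N5 is 2.05 Å long (bond order 0.20), C8-C7 is 1.64 Å long (0.82).

How high is the top? The calculation gives a 63.8 kcal/mol barrier in electronic energy above the minimum at the reactant end of the path at B3LYP-D3(BJ)/def2-SVP in the gas phase. Beside it stands a 58.5 kcal/mol barrier in electronic energy above the minimum at the reactant end of the path at ωB97M-V/def2-TZVP//B3LYP-D3(BJ)/def2-SVP in the gas phase. On the height, the blind forecast of 62.0 kcal/mol for the barrier in electronic energy above the minimum at the reactant end of the path at B3LYP-D3(BJ)/def2-SVP in the gas phase came out 1.8 kcal/mol too low, which counts as a hit.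

And where on the path does that top sit? Here the transition state lies at 45% of the stretch of the path in which the bonds change. On its position, the blind forecast that the transition state would be late does not hold: judged by how far the bond changes have come, the transition state is central.

Next, look at the same two distances on the product side of the top. There the calculation finds that 76% into the stretch of the path in which the bonds change, the electronic energy at B3LYP-D3(BJ)/def2-SVP in the gas phase stands at 52.9 kcal/mol above the minimum at the reactant end of the path; C8-N5 is 1.59 Å long (bond order 0.79), C8-C7 is 2.08 Å long (0.18).

Which of the two bonds moves when? For one bond, C8-C7 is half changed at 44% of the stretch of the path in which the bonds change, and for the other, C8-N5 is half changed at 50% of that stretch. On the sequence, the blind forecast that C8-C7 would change before C8-N5 along the path has the numbers leaning its way: they put C8-C7 ahead, though not by enough on every measure for a firm call.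

Does anything interrupt the passage? On the shape of the path, the forecast that the path would run in one stage holds: the path runs in one stage.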